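`C[C:5]1(C)[CH:6]=[CH:4][C:8](c2ccc(C#N)cc2)=[CH:3][S:7]1>>C[C:5](C)=[CH:6]/[CH:4]=[C:8](/c1ccc(C#N)cc1)[CH:3]=[S:7]`

`CC[C:8]1=[CH:3][S:7][C:5](C)(C)[CH:6]=[CH:4]1>>CC/[C:8]([CH:3]=[S:7])=[CH:4]/[CH:6]=[C:5](C)C`

As drawn, from left to right, either reaction is a six-electron ring opening of a 2H-thiopyran, in which the bond from sulfur to the saturated ring carbon breaks, to an open-chain thiocarbonyl compound with a cis middle double bond.

One change between the two structures: C8 carries a 4-cyanophenyl group in the 4-cyanophenyl member and an ethyl group in the ethyl member. Everything else is shared. Each reactant is a six-membered ring holding one sulfur atom and one saturated carbon, and that carbon bears two methyl groups.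

Reading round the ring with the labels: S7, C3, C8, C4, C6, C5, back to S7. C8-C3 and C6-C4 are the ring double bonds as drawn, and C5 is the saturated carbon, bonded to S7.

For both members the drawing changes the same way. S7-C5 breaks, and that is the one bond lost outright. No bond forms between atoms that were unbonded. The rest is a reshuffle along the chain: S7-C3 rises to a double bond, C4-C8 rises to a double bond and C5-C6 rises to a double bond, while C8-C3 drops to a single bond and C6-C4 drops to a single bond.

Where the varied group sits: C8 is no end of the breaking bond. It lies two bonds from S7 through C3, and three bonds from C5 through C4 and C6. C8 is, though, an atom of C4-C8 and of C8-C3. The 4-cyanophenyl group joins C8 through a benzene ring carbon, with the cyano group at the opposite ring position; the ethyl group joins C8 through its methylene carbon.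

Each product is an open chain. C3 carries a hydrogen and is double-bonded to S7, C8 keeps its group, and the chain ends at C5 with its two methyl groups.

Both members' barriers are counted from the reactant at its lowest located minimum; every barrier below is an electronic energy in the gas phase; the geometries come from B3LYP-D3(BJ)/def2-SVP for both levels; at 1.0 kcal/mol or less a gap counts as too close to call.

The 4-cyanophenyl member comes to a barrier of 30.6 kcal/mol at M06-2X/def2-TZVP, the ethyl member to one of 31.4 kcal/mol; the gap, 0.8 kcal/mol, is too close to call.

The 4-cyanophenyl member's barrier stands at 31.8 kcal/mol and the ethyl member's at 32.9 kcal/mol at ωB97M-V/def2-TZVP, a gap of 1.1 kcal/mol with the 4-cyanophenyl member as the lower.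

From M06-2X/def2-TZVP to ωB97M-V/def2-TZVP the 4-cyanophenyl member's barrier moves by +1.2 kcal/mol and the ethyl member's by +1.5 kcal/mol; the gap between the two, counted as the ethyl member's barrier less the 4-cyanophenyl member's, changes from +0.8 kcal/mol to +1.1 kcal/mol, by 0.3 kcal/mol.

Over 263 counted pairs, made of 242 reactions of this class, barriers move by 1.2 kcal/mol in the median, gaps by 0.2 kcal/mol, each taken without its sign; in eight of ten pairs the gap moves by 0.4 kcal/mol at most; the order that is called at M06-2X/def2-TZVP, in 154 pairs, stands at ωB97M-V/def2-TZVP in 148, is turned round in none and is too close to call in 6; the count holds this pair too.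

Where a further pair of the class comes in, carry the gap over from M06-2X/def2-TZVP to ωB97M-V/def2-TZVP unchanged and allow 0.4 kcal/mol, which covers eight cases of ten; a single barrier is another matter: its median move, 1.2 kcal/mol, is at least twice the gap's, 0.2 kcal/mol; none of these numbers says how accurate either level is.

This pair's own move of the gap, 0.3 kcal/mol, lies within the 0.4 kcal/mol of eight in ten; and an order that cannot be called at M06-2X/def2-TZVP is called at ωB97M-V/def2-TZVP: the lower barrier is the 4-cyanophenyl member's.

How often such an estimate holds was counted on some computed cases of the class; for further cases it may hold less often.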